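The question is which bonds change, and between which atoms, in the step `C[C:9](=[S:5])[O:1][c:7]1cccc(-c2ncco2)c1>>C[C:9]([S:5][c:7]1cccc(-c2ncco2)c1)=[O:1]`, and how its barrier is corrected. The reacting carbon C7 belongs to a six-membered benzene ring and bears O1 as its one neighbour outside that ring. Both ring carbons next to C7 carry hydrogen. O1 joins C7 to C9, and C9 carries a methyl group and a double bond to S5, which has no other neighbour. Meta to C7 the benzene ring bears an oxazole ring, five-membered, with one nitrogen and one oxygen, attached through the carbon that stands between those two heteroatoms; the other two carbons of the oxazole carry hydrogen. As drawn, from left to right, this step is a 1,3 shift of an aryl group from oxygen to sulfur in O-aryl thiono compounds. The reacting atoms lie in the chain C7, O1, C9, S5, in which O1 and S5 are both bound to C9, with C7 at one end and S5 at the other. C7-O1 breaks and C7-S5 forms, and C7 changes its partner between two atoms held on one carbon. In the same step C9-S5 drops to a single bond and O1-C9 rises to a double bond. The product has a new bond from the benzene ring to sulfur: S5 now bears C7 and C9, and O1 is now a terminal oxygen, double-bonded to C9, which has become a carbonyl carbon. The class here is one where one molecule passes through the saddle point; the barriers stand above the reactant at its lowest located minimum, and B3LYP-D3(BJ)/def2-SVP supplied energies, geometries and harmonic frequencies, for an ideal gas at 298.15 K and 1 atm. To the electronic barrier are added the changes in zero-point energy and thermal enthalpy and the entropy term, which is minus the temperature times the change in entropy. This step's barrier goes from 41.8 kcal/mol in electronic energy to 40.7 kcal/mol in free energy: by -1.1 kcal/mol. 253 steps counted for the class: a median correction of -1.1 kcal/mol, four in five between -1.8 kcal/mol and -0.4 kcal/mol; this step's correction lies inside that range. The electronic barrier of a further step, lowered by 1.1 kcal/mol, estimates the barrier in free energy; the margin, 0.7 kcal/mol, was enough for at least four in five counted steps. On this step the rule predicts 40.7 kcal/mol, the calculation finds 40.7 kcal/mol, 0.0 kcal/mol away, inside the margin.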